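The question is which bonds change in the step `COC(=O)[CH2:7][C:5](C)(C)[N+:2](C)(C)[O-:8]>>COC(=O)[CH:7]=[C:5](C)C.C[N:2](C)[OH:8]`, how high its barrier stands, and what margin to keep on a further step of the same class. The reactant `COC(=O)[CH2:7][C:5](C)(C)[N+:2](C)(C)[O-:8]` is a tertiary amine oxide: N2 carries a formal positive charge and bears two methyl groups, O8 and C5, while O8 carries a formal negative charge. C5 is a quaternary carbon bearing two methyl groups, N2 and C7. Next to it, C7 is a methylene carbon bearing the ester group and two hydrogens, one of them H7.

The step drawn here, read from left to right, is a Cope elimination.

Two bonds break and one forms: H7-C7 breaks, C5-N2 breaks, and H7-O8 forms, between atoms that the reactant links through the chain O8, N2, C5, C7. The step gives two molecules. C7-C5 rises to a double bond in `COC(=O)[CH:7]=[C:5](C)C`, where C7 now bears the ester group and one hydrogen, and C5 now bears two methyl groups. In `C[N:2](C)[OH:8]`, N2 is neutral and bears two methyl groups and O8, and O8 now bears the former H7.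

In the steps of this class one molecule passes through the saddle point; either barrier is a height above the reactant at its lowest located minimum; energies, harmonic frequencies and geometries are from B3LYP-D3(BJ)/def2-SVP, the gas ideal, 1 atm, 298.15 K. To reach a free energy of activation the electronic barrier is corrected for zero-point energy, for thermal enthalpy and, through minus the temperature times its change, for entropy. This step's barrier: 10.1 kcal/mol in electronic energy, 6.5 kcal/mol in free energy; the correction is -3.6 kcal/mol. A lone molecule gives up neither its translation nor much of its rotation on the way up, so the entropy term stays small: -0.1 kcal/mol. The median of the corrections over 86 counted steps of this class is -4.5 kcal/mol; between -5.5 kcal/mol and -3.5 kcal/mol lie four of five; the step told here lies inside that range. The rule to carry over: electronic barrier less 4.5 kcal/mol gives the barrier in free energy, within 1.0 kcal/mol for at least four in five counted steps. 10.1 kcal/mol less 4.5 kcal/mol leaves 5.6 kcal/mol; computed: 6.5 kcal/mol; the gap, 0.9 kcal/mol, lies inside the margin.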